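The question asks what the step `C[C@:5]12C[C@H:8]1[C@H:6]1N[C@H:1]12>>C[C:5]1=[CH:1]N[CH:6]=[CH:8]C1` does to its bonds, and how its barrier stands among the steps of its kind from one kind of calculation to the other. Read off the drawing, C5 carries a methyl group, C8 carries one hydrogen, and the two share a methylene bridge; C1 and C6 each carry one hydrogen and share a bridging nitrogen with a hydrogen of its own. Sorted by what happens to the bonds, this step stands with steps that start from one molecule, from two public data sets, recomputed alike, in which likewise two carbon-carbon bonds break and two carbon-carbon single bonds become double bonds. For the class it counts which bonds change and which of them share an atom, nothing else in the molecule; no member has more than 10 non-hydrogen atoms. The reactant is a tricyclic amine with no double bond. C5, C8 and the methylene carbon make up a cyclopropane, and C1, C6 and the nitrogen make up an aziridine. The bonds C5-C1 and C8-C6 join these two three-membered rings and are single as drawn. C5-C8 breaks in the cyclopropane, and C6-C1 breaks in the aziridine. C5-C1 rises to a double bond, and C8-C6 rises to a double bond. The product `C[C:5]1=[CH:1]N[CH:6]=[CH:8]C1` is one six-membered ring in which the nitrogen links C1 to C6 and the methylene carbon links C5 to C8; C1, C6 and C8 each bear one hydrogen, and C5 bears the methyl group. Barriers from the minimum at the reactant end of the path, in electronic energy, in the gas phase, on geometries optimised at B3LYP-D3(BJ)/def2-SVP. -0.3 kcal/mol: by so much this step's barrier moves from M06-2X/def2-TZVP, 52.9 kcal/mol, to ωB97M-V/def2-TZVP, 52.6 kcal/mol. For that change the class's median is +2.1 kcal/mol over 67 steps computed alike; eight of ten lie between -0.6 kcal/mol and +3.0 kcal/mol; this step lies inside that span. The class moves by +2.1 kcal/mol in the median, by less than its allowance; on a single step the median may help or not; for a next step of this class computed alike, add the class's median to its barrier at M06-2X/def2-TZVP and allow 2.7 kcal/mol either way for the barrier at ωB97M-V/def2-TZVP: of the steps counted, eight of ten or more bear that out. If nothing is added, this step's barrier at M06-2X/def2-TZVP is 0.3 kcal/mol off the one at ωB97M-V/def2-TZVP; the sum with the median, 55.0 kcal/mol, is 2.4 kcal/mol off, within the allowance; here the barrier at M06-2X/def2-TZVP taken as it is lies nearer than the sum. The 67 steps counted include this step.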